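`c1ccc([CH2:5][S:4][S@:3](c2ccncc2)=[O:2])cc1`

Look at the reactant with me and start with the groups around the reacting atoms. C5 carries a phenyl ring and the hydrogen H5, and it is bonded to S4. S4 is bonded to S3, and S3 carries the oxygen O2 and a pyridyl ring. Here is the step as drawn: `c1ccc([CH2:5][S:4][S@:3](c2ccncc2)=[O:2])cc1>>c1cc([S:3][OH:2])ccn1.c1ccc([CH:5]=[S:4])cc1`.

As drawn, from left to right, this step is a syn elimination of a thiosulfinate over five centres, giving a thiocarbonyl compound and a sulfenic acid.

What must change? H5-O2 forms, while H5-C5 and S4-S3 break, C5-S4 rises to a double bond, and S3-O2 drops to a single bond.

How high should the barrier be? The forecaster reasoned that the sulfur-sulfur bond was long and weak and that stretching it should cost little. It reasoned that the phenyl ring on C5 would stabilise the transition state through conjugation with the developing carbon-sulfur double bond. It expected the effects of the electron-poor pyridyl ring on S3 to roughly cancel for the proton transfer. The forecaster judged the cyclic geometry with two soft sulfur atoms easy to reach. The forecaster concluded that the step should be comparatively easy.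

And where should the step end? The forecaster reasoned that the new carbon-sulfur pi bond was weak. It judged the thiocarbonyl compound and the sulfenic acid to be high-energy species. It expected the fragmentation to cost energy, and it expected conjugation with the phenyl ring to keep that penalty moderate.

Now to the calculation. From here on, unless the sentence names something else, read every energy as electronic energy at ωB97M-V/def2-TZVP on geometries from B3LYP-D3(BJ)/def2-SVP in the gas phase and every barrier as measured from the reactant at its lowest located minimum.

How high is the saddle point? The calculation gives a barrier of 26.2 kcal/mol in electronic energy above the reactant at its lowest located minimum at ωB97M-V/def2-TZVP//B3LYP-D3(BJ)/def2-SVP in the gas phase. The blind forecast of 26.0 kcal/mol for the barrier in electronic energy above the reactant at its lowest located minimum at ωB97M-V/def2-TZVP//B3LYP-D3(BJ)/def2-SVP in the gas phase was 0.2 kcal/mol too low, which counts as a hit.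

Now go through the other kinds of energy. Add zero-point energy and you have a barrier of 22.7 kcal/mol in electronic energy with zero-point energy above the reactant at its lowest located minimum at ωB97M-V/def2-TZVP//B3LYP-D3(BJ)/def2-SVP in the gas phase.

The enthalpy of activation is the heat content of the saddle point minus that of the reactant, with zero-point and thermal energy included. Here you read a barrier of 22.4 kcal/mol in enthalpy above the reactant at its lowest located minimum at ωB97M-V/def2-TZVP//B3LYP-D3(BJ)/def2-SVP in the gas phase.

And the free energy? The harmonic treatment yields a barrier of 23.2 kcal/mol in free energy (harmonic, 1 atm) above the reactant at its lowest located minimum at ωB97M-V/def2-TZVP//B3LYP-D3(BJ)/def2-SVP in the gas phase. What about the low modes? Treated after Grimme, they leave a barrier of 23.2 kcal/mol in free energy (low modes after Grimme, 1 atm) above the reactant at its lowest located minimum at ωB97M-V/def2-TZVP//B3LYP-D3(BJ)/def2-SVP in the gas phase. Change the standard state and you read a barrier of 23.2 kcal/mol in free energy (harmonic, 1 M) above the reactant at its lowest located minimum at ωB97M-V/def2-TZVP//B3LYP-D3(BJ)/def2-SVP in the gas phase. With the low modes after Grimme, that standard state brings a barrier of 23.2 kcal/mol in free energy (low modes after Grimme, 1 M) above the reactant at its lowest located minimum at ωB97M-V/def2-TZVP//B3LYP-D3(BJ)/def2-SVP in the gas phase.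

From where do you count? Every barrier so far starts from the reactant at its lowest located minimum. The minimum at the reactant end of the path is a starting point of its own, and from there you have a barrier of 26.2 kcal/mol in electronic energy above the minimum at the reactant end of the path at ωB97M-V/def2-TZVP//B3LYP-D3(BJ)/def2-SVP in the gas phase.

Where does the step lead? The path has a 5.5 kcal/mol reaction energy in electronic energy between the minima at the two ends of the path at ωB97M-V/def2-TZVP//B3LYP-D3(BJ)/def2-SVP in the gas phase. The calculation adds a -6.1 kcal/mol reaction energy in electronic energy between the minima at the two ends of the path at B3LYP-D3(BJ)/def2-SVP in the gas phase. It also reports a 15.3 kcal/mol reaction energy in electronic energy between the separate, relaxed molecules of the two sides at ωB97M-V/def2-TZVP//B3LYP-D3(BJ)/def2-SVP in the gas phase. The blind forecast of 12.0 kcal/mol for the reaction energy in electronic energy between the separate, relaxed molecules of the two sides at ωB97M-V/def2-TZVP//B3LYP-D3(BJ)/def2-SVP in the gas phase was 3.3 kcal/mol too low.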